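`C[c:8]1[cH:7][cH:5]c(=O)o[cH:1]1.CN(C)C(=O)[C:9]#[CH:3]`

The bonds to be made are C5-C9 and C1-C3, in this reaction: `C[c:8]1[cH:7][cH:5]c(=O)o[cH:1]1.CN(C)C(=O)[C:9]#[CH:3]>>CN(C)C(=O)[C:9]1=[CH:3][C@H:1]2OC(=O)[C@@H:5]1[CH:7]=[C:8]2C`. As drawn, from left to right, this step is a Diels-Alder reaction of a 2-pyrone with an alkyne. The pyrone `C[c:8]1[cH:7][cH:5]c(=O)o[cH:1]1` is a six-membered ring of five carbon atoms and one oxygen atom. Going round from the ring oxygen, one meets C1, C8, C7, C5 and then the carbonyl carbon. C1 carries a hydrogen and is bonded to the ring oxygen; C5 carries a hydrogen and is bonded to the carbonyl carbon. C8 bears the methyl group and C7 carries a hydrogen. C1 and C5 are three bonds apart by either way round the ring, so these two atoms lie opposite each other.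

The alkyne `[CH:3]#[C:9]C(=O)N(C)C` has its triple bond between C9 and C3. C9 bears the dimethylamide group through that group's carbonyl carbon, and C3 is the chain end and carries a hydrogen. The new bonds pair C5 with C9, the carbon bearing the amide, and C1 with C3, the carbon bearing the hydrogen.

Written with alternating bonds, the pyrone has double bonds at C5-C7 and C8-C1 and a single bond at C7-C8. C5-C7 drops to a single bond, and so does C8-C1. C7-C8 rises to a double bond. C9-C3 goes from a triple bond to a double bond.

The product `C[C:8]1=[CH:7][C@H:5]2C(=O)O[C@@H:1]1[CH:3]=[C:9]2C(=O)N(C)C` has a new all-carbon six-membered ring, made of C1, C3, C9, C5, C7 and C8, with the oxygen and carbonyl link still joining C1 to C5. C1 and C5 are now the two ring-junction carbons, and each is drawn as a stereocentre with one hydrogen.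

Both barriers are electronic energies in the gas phase, counted from the separated molecules, on geometries from B3LYP-D3(BJ)/def2-SVP. This step's barrier is 23.8 kcal/mol at B3LYP/def2-SVP and 13.3 kcal/mol at B3LYP-D3(BJ)/def2-SVP: it moves by -10.5 kcal/mol. Among the 30 steps of its class computed alike the median move is -10.4 kcal/mol; between -11.1 kcal/mol and -9.5 kcal/mol lie eight of ten: this step lies inside that span. For a next step of this class computed alike: add the class's median to the barrier at B3LYP/def2-SVP and allow for 0.9 kcal/mol: in eight of ten or more of these steps the sum lay that near the barrier at B3LYP-D3(BJ)/def2-SVP. For this step the sum is 13.4 kcal/mol and the barrier at B3LYP-D3(BJ)/def2-SVP 13.3 kcal/mol: 0.1 kcal/mol apart, within the allowance; without the median added the miss is 10.5 kcal/mol; this step is itself among the 30 steps counted.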